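`[N-:2]=[N+:6]=[O:5].CC(=O)N(C)[C:9](C)=[CH2:1]`

Ring of five reacting atoms at the saddle point, noted for later: O5, N6, N2, C1 and C9, in that order around, taken from `[N-:2]=[N+:6]=[O:5].CC(=O)N(C)[C:9](C)=[CH2:1]>>CC(=O)N(C)[C@@:9]1(C)[O:5][N:6]=[N:2][CH2:1]1`.

The step drawn here, read from left to right, is a 1,3-dipolar cycloaddition of nitrous oxide to an alkene.

Nitrous oxide, `[N-:2]=[N+:6]=[O:5]`, is a three-atom chain: N2 at one end with the formal negative charge, N6 in the middle with the formal positive charge, O5 at the other end, and both links drawn as double bonds. The alkene `CC(=O)N(C)[C:9](C)=[CH2:1]` has its double bond between C1 and C9. C1 is a plain methylene end with two hydrogens. C9 has no hydrogen: it carries a methyl group and the amide nitrogen, and that nitrogen bears a methyl group and an acetyl group of its own. Pairing as drawn: the oxygen end of the chain bonds to the substituted carbon, the nitrogen end to the methylene carbon. Two bonds form, O5-C9 and N2-C1. C9-C1 drops to a single bond, and O5-N6 drops to a single bond. The product `CC(=O)N(C)[C@@:9]1(C)[O:5][N:6]=[N:2][CH2:1]1` is a five-membered ring with no formal charges, where C9 is a stereocentre bearing O5, C1, the methyl group and the amide nitrogen, and O5 has single bonds to N6 and C9.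

The class here is one where two molecules meet at the saddle point; the barriers stand above the separated molecules, and B3LYP-D3(BJ)/def2-SVP supplied energies, geometries and harmonic frequencies, for ideal gases at 298.15 K, 1 atm each. The Gibbs free energy of activation is the electronic barrier plus the changes in zero-point energy and thermal enthalpy, plus the entropy term, which is minus the temperature times the change in entropy. This step's barrier: 23.9 kcal/mol in electronic energy, 36.8 kcal/mol in free energy; the correction is +12.9 kcal/mol. +12.5 kcal/mol is the entropy term by itself: where two molecules moved and turned freely, one unit does so at the saddle point, and the rest has become vibration. In the 284 steps counted for this class the median correction is +12.1 kcal/mol, four in five from +11.7 kcal/mol to +12.7 kcal/mol; this step's correction lies over that range. A margin of 0.6 kcal/mol around the electronic barrier plus 12.1 kcal/mol took in at least four in five of these steps: keep it for a further step. On this step the rule predicts 36.0 kcal/mol, the calculation finds 36.8 kcal/mol, 0.8 kcal/mol away, outside the margin.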